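I read the drawing: `c1(C(=O)O)cc(c(Oc2ccccc2)c(N(C[CH:5]=[CH2:4])C(NC)=O)[c:2]1)NCc1ccccc1>>c1(c(NCc2ccccc2)cc(C(O)=O)[c:2]2[C@H:5](CN(C(=O)NC)c12)[CH2:4])Oc1ccccc1`. C2 is a ring carbon with an open valence. Its neighbours are the ring carbon that bears the nitrogen and the ring carbon that bears the carboxylic acid group. That nitrogen carries an allyl group and a carbonyl group with a methylamino group on it. C5 is the inner alkene carbon of the allyl group. C4 is its terminal methylene. The same ring also bears a phenoxy group and a benzylamino group. One bond must form: C5-C2. C4-C5 becomes a single bond. In kind, the step is a five-membered ring closure by an aryl radical on an allyl group.

The forecaster reasoned that an aryl radical would add to an unactivated alkene very fast. The tether should suit the closure well. It reasoned that the phenoxy group would twist the allyl arm toward the radical orbital at C2. The tether should have to bend at some cost. Freezing the rotations of the arm should cost entropy, and that cost should raise the free energy barrier. The forecaster expected an early transition state with a long forming bond. The tether should make that bond somewhat shorter than in an intermolecular addition.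

Now the two bonds, one picture at a time. The alkene shows C4-C5 at 1.33 Å at the reactant end. I turn to the saddle point. The calculation returns C5-C2 at 2.30 Å in the transition state, beside C4-C5 at 1.35 Å at the saddle. On the new bond, the forecast of 2.29 Å for C5-C2 is 0.01 Å shorter than the calculated value.

Next I want the height. The source of both energies and geometries is a neural network potential named OrbMol v2. Gas-phase free energy (1 atm, 298 K, low modes treated after Grimme) is meant, measured from the starting minimum. The calculation yields a barrier that comes to 2.7 kcal/mol. For the height, the blind guess of 7.5 kcal/mol for the barrier lies 4.8 kcal/mol over the calculated value. The path began from a single initial conformer.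

Where does the step finish? The new ring shows C5-C2 at 1.52 Å at the path's end, beside C4-C5 at 1.48 Å at the product end of the path. I close with a -31.3 kcal/mol reaction energy from one end of the path to the other. The potential aims to copy ωB97M-V/def2-TZVPD.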